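How high is the barrier for `C1CC1[N+:9](=[CH2:3])[O-:8].C[C:1]#[C:6]c1ccc(F)cc1>>C[C:1]1=[C:6](c2ccc(F)cc2)[CH2:3][N:9](C2CC2)[O:8]1`, and what does its transition state look like?

The forecaster thought that C3, the carbon with only hydrogens on it, would be the accessible end of the nitrone. Let us set that beside the drawing and go slowly. The step drawn here, read from left to right, is a 1,3-dipolar cycloaddition of a nitrone to an alkyne. Partner A is `[CH2:3]=[N+:9]([O-:8])C1CC1`, which bears C3, O8 and N9, and partner B is `C[C:1]#[C:6]c1ccc(F)cc1`, which bears C1 and C6. Read the labels off the product: C3 ends up joined to C6, O8 ends up joined to C1, and a ring of five atoms closes through C1, C6, C3, N9 and O8. Two bonds form, C3-C6 and O8-C1. C6 carries the fluorophenyl ring, C1 carries the methyl group, and the cyclopropyl group stays on N9.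

Now follow the reasoning a little further, with the drawing alone in hand. The forecaster reasoned that the aryl ring could support developing character on C6. It expected the C3-C6 contact to be the stronger interaction at the saddle point, helped by that ring. The forecaster expected the O8-C1 contact to be the longer one. It thought oxygen would be the less polarizable end, and it pictured the methyl group making C1 slightly richer in electrons. On the height of the climb, the forecaster reasoned that an alkyne would pay a high price in distortion. It assumed that two neutral molecules would pass little charge between them, and it inferred a barrier from those two points. The forecaster pictured an alkyne only beginning to bend with both new bonds still long, and it concluded that the saddle point should be early.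

Now take what the calculation says, one question at a time. Here the level is ωB97M-V/def2-TZVP//B3LYP-D3(BJ)/def2-SVP in the gas phase, energies are told in electronic energy and a barrier is measured from the separated molecules, save where something else is named. How high is the climb? On the geometries optimised at B3LYP-D3(BJ)/def2-SVP, the saddle point's and those of the minima on both sides, the barrier in electronic energy above the separated molecules in the gas phase comes to 10.7 kcal/mol at B3LYP-D3(BJ)/def2-SVP, 14.9 kcal/mol at M06-2X/6-311+G(d,p), 13.0 kcal/mol at PBE0-D3(BJ)/def2-TZVP, 17.1 kcal/mol at ωB97X-D/def2-TZVP and 14.9 kcal/mol at ωB97M-V/def2-TZVP. The blind forecast of 17.0 kcal/mol for the barrier in electronic energy above the separated molecules at ωB97M-V/def2-TZVP//B3LYP-D3(BJ)/def2-SVP in the gas phase came out 2.1 kcal/mol too high.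

What goes into that height? Pull the saddle point apart into its two molecules. The electronic distortion energy of partner A at B3LYP-D3(BJ)/def2-SVP in the gas phase, 12.8 kcal/mol, and that of partner B, 13.1 kcal/mol, are about the same. Set against these costs is an electronic interaction energy of -15.3 kcal/mol between the two distorted partners at the transition state at B3LYP-D3(BJ)/def2-SVP in the gas phase. The frontier orbitals of the separate molecules offer a gap of 5.3 eV from the HOMO of partner A to the LUMO of partner B at B3LYP-D3(BJ)/def2-SVP and a gap of 5.5 eV from the HOMO of partner B to the LUMO of partner A at B3LYP-D3(BJ)/def2-SVP. Across the whole step the calculation has a -50.8 kcal/mol reaction energy between the separate, relaxed molecules of the two sides, in electronic energy at ωB97M-V/def2-TZVP//B3LYP-D3(BJ)/def2-SVP in the gas phase.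

Next comes the geometry. The saddle point carries a single imaginary frequency of 393i cm-1. Look at the carbon-carbon contact there: the optimised structure has C3-C6 at 2.17 Å at the transition state. The forecast of 2.20 Å for C3-C6 came out 0.03 Å too long, which counts as a hit. Now the carbon-oxygen contact, where the calculation places O8-C1 at 2.10 Å. The forecast of 2.40 Å for O8-C1 came out 0.30 Å too long. In the product these contacts stand at C3-C6 at 1.52 Å at the product end of the path and O8-C1 at 1.37 Å. In the motion over the saddle point, C3-C6 makes up 62% of the stretching of the two forming bonds in the imaginary mode, and O8-C1 makes up 38% of the stretching of the two forming bonds in the imaginary mode.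

How far have the bonds come? A word on the yardstick helps here. Bond orders are Wiberg bond orders in the IAO basis and charges are IAO charges, at B3LYP-D3(BJ)/def2-SVP. The bond order of C3-C6 at the transition state, 0.35, and that of O8-C1, 0.31, are about the same. Among the bonds already present in the reactants, the same point shows a bond order of 1.39 for C3-N9 at the transition state, a bond order of 2.35 for C6-C1 and a bond order of 1.21 for N9-O8. C3-C6 has covered 35% of the way to its product bond order, and O8-C1 has covered 30% of the way to its product bond order. The two forming bonds have made 32% of their change in bond order on average. Along the path the bonds change in one stage. As to the place of the saddle point along the path, the blind forecast that the transition state would be early holds: the saddle point is early.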